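The ring of `COC(=O)C[c:4]1[n:7][n:9][cH:1][n:8][n:5]1` has six atoms, four of them nitrogen. C4 carries a methylene group that leads on to the methyl ester, and C1, across the ring, carries a hydrogen. In `C[C:10]#[CH:3]` the two alkyne carbons also differ: C10 carries a methyl group and C3 a hydrogen.

Drawn with its labels, the step is `COC(=O)C[c:4]1[n:7][n:9][cH:1][n:8][n:5]1.C[C:10]#[CH:3]>>COC(=O)C[C@@:4]12[N:7]=[N:9][C@@H:1]([N:8]=[N:5]1)[C:10](C)=[CH:3]2`. As drawn, from left to right, this step is a Diels-Alder reaction of an azine with an alkyne.

Which bonds change? Two bonds form: C4-C3 and C1-C10. The ring carbon with the side chain thus meets the hydrogen end of the alkyne, and the ring carbon with the hydrogen meets the methyl end. In the product, C4-N5, C4-N7, N8-C1 and N9-C1 are drawn as single bonds, while N5-N8, N7-N9 and C3-C10 are drawn as double bonds. C4 and C1 end up joined by three bridges of two atoms each: N5 and N8, N7 and N9, C3 and C10.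

The saddle point and the minima on both sides were optimised at B3LYP-D3(BJ)/def2-SVP, and the other levels here are single points on those geometries. How high is the barrier at each level? What is the reaction energy? How far does each single point shift the barrier?

Start with the level of the geometries itself. What follows is electronic energy at B3LYP-D3(BJ)/def2-SVP in the gas phase, with each barrier counted from the separated molecules, wherever nothing else is named. The calculation gives a barrier of 11.5 kcal/mol in electronic energy above the separated molecules at B3LYP-D3(BJ)/def2-SVP in the gas phase. The step as a whole carries a reaction energy that comes to -40.6 kcal/mol in electronic energy between the separate, relaxed molecules of the two sides at B3LYP-D3(BJ)/def2-SVP in the gas phase.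

Next comes the first single point. What does it assign to the same saddle point? The energies on those structures yield a barrier of 11.4 kcal/mol in electronic energy above the separated molecules at PBE0-D3(BJ)/def2-TZVP//B3LYP-D3(BJ)/def2-SVP in the gas phase. For the whole step there is a reaction energy that comes to -45.5 kcal/mol in electronic energy between the separate, relaxed molecules of the two sides at PBE0-D3(BJ)/def2-TZVP//B3LYP-D3(BJ)/def2-SVP in the gas phase. Set against B3LYP-D3(BJ)/def2-SVP, PBE0-D3(BJ)/def2-TZVP//B3LYP-D3(BJ)/def2-SVP moves the barrier, counted from the separated molecules, by 0.1 kcal/mol: the two values count as about the same; both barriers are in electronic energy in the gas phase.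

One single point remains. What does this one assign to the saddle point? Here the calculation finds a barrier of 16.5 kcal/mol in electronic energy above the separated molecules at ωB97M-V/def2-TZVP//B3LYP-D3(BJ)/def2-SVP in the gas phase. The whole step comes out with a reaction energy that comes to -39.8 kcal/mol in electronic energy between the separate, relaxed molecules of the two sides at ωB97M-V/def2-TZVP//B3LYP-D3(BJ)/def2-SVP in the gas phase. Set against B3LYP-D3(BJ)/def2-SVP, ωB97M-V/def2-TZVP//B3LYP-D3(BJ)/def2-SVP raises the barrier, counted from the separated molecules, by 5.0 kcal/mol; both barriers are in electronic energy in the gas phase.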